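Let us begin at the reactant end of the path, before any bond has started to change. What do you find there? Two separate molecules, `Cl[C:1](=[CH2:9])[CH:2]=[O:4]` and `CCO[CH:5]=[CH2:8]`, and at the other end of the path stands one molecule, `CCO[C@H:5]1[CH2:9][C:1](Cl)=[CH:2][O:4][CH2:8]1`. The step drawn here, read from left to right, is a hetero-Diels-Alder reaction of a heterodiene with an alkene.

Take the left-hand molecule. It is an aldehyde: C2 carries one hydrogen and a double bond to O4. C2 is also bonded to C1, and C1 has a double bond to C9, a methylene end. So the four atoms C9, C1, C2 and O4 make an unbroken chain with two double bonds, and that chain is your heterodiene. What sits on it? A chlorine atom on C1, one of the two inner atoms of the chain, and a hydrogen on C2, the other inner atom. O4 has no substituent at all.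

Now the right-hand molecule, ethyl vinyl ether. Its alkene is the pair C5 and C8. C5 carries one hydrogen and an ethoxy group, joined through the ether oxygen. C8 is a methylene end with its two hydrogens and nothing else.

Which atoms join? Read it off the product. C9 is bonded to C5 there, and O4 is bonded to C8. So two bonds form: C9-C5 and O4-C8. The methylene end of the heterodiene goes to the carbon with the ethoxy group, and the methylene end of the alkene goes to the oxygen.

And the remaining bonds? No bond breaks outright. C9-C1 drops to a single bond, C2-O4 drops to a single bond, C5-C8 drops to a single bond, and C1-C2 rises to a double bond.

What do you have at the end? The product is a six-membered ring of C5, C9, C1, C2, O4 and C8, with O4 as its one ring oxygen. The chlorine stays on C1, now on the one double bond of the ring, and C2 keeps its hydrogen. C5 keeps the ethoxy group and is now a stereocentre, drawn as one configuration. C9 and C8 are both ring methylene groups.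

Between these two ends lies the saddle point. There the reacting atoms form a ring of six atoms, and the shape is exo.

At B3LYP-D3(BJ)/def2-SVP in the gas phase: electronic energies, counted from the complex of the two partners; a bond's progress is the share made of its change in Wiberg bond order between the path's two ends. The barrier comes to 30.8 kcal/mol, the reaction energy to -19.0 kcal/mol. The saddle point has C9-C5 at 2.02 Å (bond order 0.48) and O4-C8 at 2.05 Å (bond order 0.38). On the mean the two forming bonds have come 45% of their way at the saddle point; the 165 steps of its class computed alike show a median of 35%, eight of ten between 28% and 42%: this step lies over the upper end of that span. These steps split at their median reaction energy, -29.0 kcal/mol: the more downhill half has its saddle points at a median of 30%, the other half at 39%: in this class the bonds have come less far at the saddle points of the more downhill steps; this step is of the less downhill half. Three classes, computed alike and ordered by their median reaction energies, each with that median and, behind it, the median of how far the bonds have come at its saddle points: 67 steps of the kind a diimide reduction of an alkyne: -89.5 kcal/mol, 15%; this step's own class, 165 steps: -29.0 kcal/mol, 35%; 34 steps of the kind a [2+2] cycloreversion of a beta-lactam to an alkene and an isocyanate: +13.8 kcal/mol, 66%. Over the steps of this step's class the bond in C9-C5's place is the further along at the saddle point in 63 of every 100, the one in O4-C8's place in 0; in 37 the two are level or no call can be made; for this step no call can be made. Within 7 points of the median of this step's class: there lie eight of ten or more of its steps, and so much a next step of the class has to allow for; less far the more downhill that next step is.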